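`N/[CH:8]=[C:2](\O)[C:6](O)=[O:7]`

Let us start from what is drawn on the board. Both molecules carry one chain: an amino group on C8, then C2, then the carboxyl carbon C6 with its carbonyl oxygen O7. The hydroxy member is `N/[CH:8]=[C:2](\O)[C:6](O)=[O:7]` and the methyl member is `C/[C:2]([C:6](O)=[O:7])=[CH:8]\N`. In each, C8-O7 forms and a ring of four atoms closes; C2-C8 drops to a single bond, C6-C2 rises to a double bond, and C6-O7 drops to a single bond. The products are `N[CH:8]1[O:7][C:6](O)=[C:2]1O` and `C[C:2]1=[C:6](O)[O:7][C@H:8]1N`. The one group that varies stands on C2. C2 itself takes on no new partner, but it is bonded to C8 on one side and to C6 on the other, and it belongs to the ring of reacting atoms.

What would one anticipate from the drawings alone? The forecaster reasoned that the methyl group would change little in the chain. It thought that the hydroxy group should feed lone-pair density toward the carbonyl (a mistake, since a donor on C2 feeds C8 instead), and that it could also make a stabilizing contact with a carboxyl oxygen. The forecaster argued that both effects should stabilize the open reactant from which the climb is counted. It reasoned that this extra stabilization would be given up when the chain twists to close the ring. The hydroxy member was therefore expected to pay the greater price, by a small but clear margin.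

Now we need energies, and we fix the convention: unless something else is named, an energy here is an electronic energy at ωB97M-V/def2-TZVP on geometries from B3LYP-D3(BJ)/def2-SVP in the gas phase, and a barrier is counted from the minimum at the reactant end of the path. On the order of the two barriers, the blind forecast that the methyl member would have the lower barrier holds: the barrier in electronic energy above the minimum at the reactant end of the path at ωB97M-V/def2-TZVP//B3LYP-D3(BJ)/def2-SVP in the gas phase for the methyl member, 44.8 kcal/mol, is lower than that for the hydroxy member, 52.6 kcal/mol. The calculation gives the difference directly: the barrier in electronic energy above the minimum at the reactant end of the path at ωB97M-V/def2-TZVP//B3LYP-D3(BJ)/def2-SVP in the gas phase of the hydroxy member lies 7.8 kcal/mol above that of the methyl member. On the size of that gap, the blind forecast of 3.0 kcal/mol for the gap by which the methyl member would lie below the other, both barriers taken in electronic energy above the minimum at the reactant end of the path at ωB97M-V/def2-TZVP//B3LYP-D3(BJ)/def2-SVP in the gas phase, came out 4.8 kcal/mol too small.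

Next we look at the two transition states. The bond we ask about is the new one, C8-O7. For its length the calculation gives this result: C8-O7 at the transition state of the methyl member, 1.87 Å, and that bond at the transition state of the hydroxy member, 1.87 Å, are about the same. As for the place of the saddle point along the path, the transition state is late in both members. Then we ask where each step ends, and the calculation says that the reaction energy in electronic energy between the minima at the two ends of the path at ωB97M-V/def2-TZVP//B3LYP-D3(BJ)/def2-SVP in the gas phase for the methyl member, 41.0 kcal/mol, is lower than that for the hydroxy member, 48.4 kcal/mol. Finally we look at the geometry's own level, where the calculation gives a 55.6 kcal/mol barrier in electronic energy above the minimum at the reactant end of the path at B3LYP-D3(BJ)/def2-SVP in the gas phase for the hydroxy member. Beside it stands a 46.9 kcal/mol barrier in electronic energy above the minimum at the reactant end of the path at B3LYP-D3(BJ)/def2-SVP in the gas phase for the methyl member.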